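Frontier orbitals first, and the two molecules need names for that: partner A is `[CH2:1]=[N+:9]1CCC(=O)[N-:7]1`, which bears C1, N7 and N9, and partner B is `[CH2:8]=[CH:2]NC(C)=O`, which bears C2 and C8. On one side stand the HOMO of partner A at -6.2 eV at B3LYP-D3(BJ)/def2-SVP and the LUMO of partner A at -1.7 eV at B3LYP-D3(BJ)/def2-SVP. On the other stand the HOMO of partner B at -6.3 eV at B3LYP-D3(BJ)/def2-SVP and the LUMO of partner B at -0.2 eV at B3LYP-D3(BJ)/def2-SVP.

Now the step as drawn, with labels on the reacting atoms: `O=C1CC[N+:9](=[CH2:1])[N-:7]1.CC(=O)N[CH:2]=[CH2:8]>>CC(=O)N[C@H:2]1[N:7]2C(=O)CC[N:9]2[CH2:1][CH2:8]1`. As drawn, from left to right, this step is a 1,3-dipolar cycloaddition of an azomethine imine to an alkene.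

Reading the drawing: partner A carries a five-membered ring with a carbonyl group in it. N7 is a ring atom with a formal negative charge, bonded to the carbonyl carbon and to N9. N9 has the formal positive charge and holds the methylene end C1 by a double bond. In partner B, the acetamido group stands on C2, and C8 is the terminal methylene carbon. C1-C8 forms and N7-C2 forms, and a second ring closes onto the old one. C1-N9 drops to a single bond, and so does C8-C2.

How long are the two new bonds at the saddle point? The optimised transition state, which is endo, has C1-C8 at 2.09 Å and N7-C2 at 2.45 Å at the transition state. For comparison, the product has C1-C8 at 1.53 Å at the product end of the path and N7-C2 at 1.48 Å.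

Note to self on terms: bond orders are Wiberg bond orders in the IAO basis and charges are IAO charges, at B3LYP-D3(BJ)/def2-SVP. Which of the two new bonds has come further? The bond order of N7-C2 at the transition state, 0.20, is smaller than that of C1-C8, 0.45. In terms of progress, C1-C8 has made 45% of its change in bond order at the transition state, and N7-C2 has made 21% of its change in bond order. Along the path N7-C2 lags behind C1-C8. Does the path break into separate stages? Along the path the bonds change in one stage. And where on the path does the saddle point lie? This is an early transition state.

Which partner gives electrons? The gap from the HOMO of partner A to the LUMO of partner B at B3LYP-D3(BJ)/def2-SVP, 6.0 eV, is larger than the gap from the HOMO of partner B to the LUMO of partner A at B3LYP-D3(BJ)/def2-SVP, 4.6 eV. At the saddle point, partner B has given up 0.11 e of charge at the transition state.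

How high is the climb? For all energies here, unless something else is named, barriers are counted from the separated molecules and given in electronic energy, in the gas phase, at ωB97M-V/def2-TZVP//B3LYP-D3(BJ)/def2-SVP. The calculation gives a barrier that comes to 4.6 kcal/mol in electronic energy above the separated molecules at ωB97M-V/def2-TZVP//B3LYP-D3(BJ)/def2-SVP in the gas phase.

What does it cost to bend each partner into shape? The electronic distortion energy of partner B at B3LYP-D3(BJ)/def2-SVP in the gas phase, 11.4 kcal/mol, is smaller than that of partner A, 17.3 kcal/mol. Set against that is an electronic interaction energy of -31.1 kcal/mol between the two distorted partners at the transition state at B3LYP-D3(BJ)/def2-SVP in the gas phase.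

Where does the step end? The path closes with a reaction energy of -43.1 kcal/mol in electronic energy between the separate, relaxed molecules of the two sides at ωB97M-V/def2-TZVP//B3LYP-D3(BJ)/def2-SVP in the gas phase.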